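The forecaster could see the structures, the bonds that change, the level and the medium. It could see no number of the calculation. I start where it started, with the drawing: `C[C:3]#[N+:9][CH2-:7].C[C:5]1=[CH:1]C(=O)OC1=O>>C[C:3]1=[N:9][CH2:7][C@H:1]2C(=O)OC(=O)[C@@:5]12C`. The step drawn here, read from left to right, is a 1,3-dipolar cycloaddition of a nitrile ylide to an alkene. Partner A is `[CH2-:7][N+:9]#[C:3]C`, which bears C3, C7 and N9, and partner B is `C[C:5]1=[CH:1]C(=O)OC1=O`, which bears C1 and C5.

I take partner A. C3 carries a methyl group and is triply bonded to N9. N9 bears the formal plus charge and is joined to C7, a methylene end with the formal minus charge. That fixes the chain: C3, N9, C7.

Now partner B. It is a five-membered ring with two carbonyl groups joined through a ring oxygen. C5 carries a methyl group and C1 carries a hydrogen. These two carbons share the ring double bond.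

I commit to the bonds. C3-C5 forms. C7-C1 forms. C3-N9 drops from triple to double, and the C5-C1 double bond drops to a single bond. The two ends of partner A go onto the two carbons of that double bond, so a new ring closes. The product has two five-membered rings sharing one edge.

Now the forecaster's reasoning. The forecaster reasoned that partner A would have a high-lying occupied orbital and, probably wrongly, that it would be centred on C7; in a simple nitrile ylide that orbital is usually largest on the nitrile carbon, here C3. It reasoned that the two carbonyl groups would hold the empty orbital of partner B low. From that pairing it expected a low barrier above the separated molecules. The forecaster reasoned that C7 would be the nucleophilic end (probably a mistake, as that end is usually the nitrile carbon) and C1 the more electrophilic alkene carbon, so on that view C7-C1 should form first and stay short at the saddle point. The forecaster expected C3-C5 to stay long, since C5 would become quaternary and C3 would rehybridize later. It concluded that a low barrier and a strongly exothermic step would make the transition state early.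

I turn to the calculation. One convention comes in here: unless the sentence names something else, read every energy as electronic energy at ωB97M-V/def2-TZVP on geometries from B3LYP-D3(BJ)/def2-SVP in the gas phase and every barrier as measured from the separated molecules.

The calculation gives a 2.0 kcal/mol barrier at ωB97M-V/def2-TZVP//B3LYP-D3(BJ)/def2-SVP in the gas phase, in electronic energy, above the complex of the two partners. The same saddle point carries a -5.6 kcal/mol barrier at ωB97M-V/def2-TZVP//B3LYP-D3(BJ)/def2-SVP in the gas phase, in electronic energy, above the separated molecules. The blind forecast of 7.0 kcal/mol for the barrier in electronic energy above the separated molecules at ωB97M-V/def2-TZVP//B3LYP-D3(BJ)/def2-SVP in the gas phase was 12.6 kcal/mol too high. Counted from the separated molecules this barrier is negative: the two first bind to a complex 7.6 kcal/mol below them, and the saddle point still lies below where they started.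

With both new bonds in place, the step comes to a reaction energy of -76.5 kcal/mol at ωB97M-V/def2-TZVP//B3LYP-D3(BJ)/def2-SVP in the gas phase, in electronic energy, between the separate, relaxed molecules of the two sides.

Now the frontier orbitals. The gap from the HOMO of partner B to the LUMO of partner A at B3LYP-D3(BJ)/def2-SVP, 8.0 eV, is larger than the gap from the HOMO of partner A to the LUMO of partner B at B3LYP-D3(BJ)/def2-SVP, 2.3 eV.

What does the bending cost? The electronic distortion energy of partner A at B3LYP-D3(BJ)/def2-SVP in the gas phase, 9.1 kcal/mol, is larger than that of partner B, 3.6 kcal/mol. Against that stands an electronic interaction energy of -22.3 kcal/mol between the two distorted partners at the transition state at B3LYP-D3(BJ)/def2-SVP in the gas phase.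

Next, the geometry of the saddle point. The optimised structure has C3-C5 measuring 2.40 Å at the transition state. The forecast of 2.65 Å for C3-C5 was 0.25 Å too long. The other new bond has C7-C1 measuring 2.61 Å. The forecast of 2.20 Å for C7-C1 was 0.41 Å too short. For scale, I set beside them C3-C5 measuring 1.55 Å at the product end of the path and C7-C1 measuring 1.55 Å.

One more convention comes in: by bond order is meant the Wiberg bond order in the IAO basis, by charge the IAO charge, at B3LYP-D3(BJ)/def2-SVP.

I look at the charge on each partner. Partner A has given up 0.29 e of charge at the transition state, and partner B has taken up 0.29 e of charge at the transition state.

Then the bonds themselves. In the new bonds I find a bond order of 0.20 for C3-C5 at the transition state and a bond order of 0.19 for C7-C1. Beside them stand a bond order of 1.54 for C5-C1 and a bond order of 1.46 for C7-N9. C3-C5 has made 17% of its change in bond order, and C7-C1 has made 16% of its change in bond order. The saddle point has a synchronicity of 0.95 at the transition state. At the transition state, C3-C5 and C7-C1 are about equally far along. The two forming bonds have made 17% of their change in bond order on average at the transition state. The blind forecast that the transition state would be early holds: the saddle point is early.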